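Can you walk me through this step, `CC(=O)c1ccc(-c2ccc(-[c:4]3[n:6][s:7][c:3](=O)[o:2]3)o2)cc1>>CC(=O)c1ccc(-c2ccc([C:4]#[N+:6][S-:7])o2)cc1.O=[C:3]=[O:2]`, beginning with the atoms that react?

Gladly, and we can start with what sits on those atoms. C4 carries a furan ring, attached through the furan carbon next to the furan oxygen. The other carbon beside that oxygen carries a phenyl ring, and an acetyl group stands para to the furan link on that phenyl ring. Within the heterocycle, C4 is bonded to N6 and O2, and C3 is bonded to S7 and O2. C3 also carries a carbonyl oxygen outside the ring. N6 and S7 carry no substituent at all.

As drawn, from left to right, this step is a loss of carbon dioxide from a 1,3,4-oxathiazol-2-one to a nitrile sulfide.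

The left side is one neutral molecule, `CC(=O)c1ccc(-c2ccc(-c3nsc(=O)o3)o2)cc1`. The right side has two molecules: the nitrile sulfide `CC(=O)c1ccc(-c2ccc(C#[N+][S-])o2)cc1` and carbon dioxide, `O=C=O`.

Two bonds break, C4-O2 and S7-C3, and these two breaks open the heterocycle at two places. No bond forms between atoms that were apart in the reactant. C3-O2 rises to a double bond, and the carbon dioxide consists of C3, O2 and the carbonyl oxygen. C4-N6, a ring bond on the left, is drawn as a triple bond on the right. S7 is the end atom of the nitrile sulfide, bonded to N6 alone. It bears a formal negative charge, and N6 bears a formal positive charge.

Each reaction energy is taken between the separate, relaxed molecules of the two sides; only the level of the energy changes: the geometries are those of B3LYP-D3(BJ)/def2-SVP; the energies are electronic, in the gas phase.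

For this step the calculation gives a reaction energy of 17.3 kcal/mol at M06-2X/def2-TZVP and of 22.1 kcal/mol at ωB97M-V/def2-TZVP; that is a shift of +4.8 kcal/mol.

Among the 261 steps counted for this class, the median shift is +4.7 kcal/mol, with eight of ten between +4.4 kcal/mol and +5.0 kcal/mol; this step is among those counted and lies inside that span.

Given a further step of the class, the estimate of the reaction energy at ωB97M-V/def2-TZVP is the value at M06-2X/def2-TZVP plus 4.7 kcal/mol, usually to within 0.3 kcal/mol, that span's farthest reach from its median; such a margin covers the move from one level to the other and says nothing of the error left at the second.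

Applied to this step, the rule turns 17.3 kcal/mol into 22.0 kcal/mol (plus 4.7 kcal/mol), where ωB97M-V/def2-TZVP gives 22.1 kcal/mol, a gap of 0.1 kcal/mol, inside the margin.

How often such an estimate holds was counted on some computed cases of the class; for further cases it may hold less often.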